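Groups at the reacting atoms, read off the drawings. In the carbodiimide `CN=[C:9]=[N:4]C`, C9 has only nitrogen neighbours: N4 on one side and an unlabelled nitrogen on the other, each joined to it by a double bond. Each of these two nitrogens bears one methyl group, and C9 bears neither hydrogen nor carbon. In the acid `COC(OC)[C:8](=[O:6])[OH:7]`, C8 has a double bond to O6, a single bond to O7 and, as its third neighbour, a carbon that carries one hydrogen and two methoxy groups. H7 is on O7, the hydroxyl oxygen. O6 is the carbonyl oxygen. The product is drawn as `C/N=[C:9](/[NH:4]C)[O:6][C:8](C(OC)OC)=[O:7]`. The step drawn here, read from left to right, is an addition of a carboxylic acid to a carbodiimide over a ring of six, giving the O-acylisourea.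

Now the bookkeeping, atom by atom. Two bonds form and one breaks. C9-O6 forms, joining the carbonyl oxygen of the acid to the central carbon of the carbodiimide. N4-H7 forms, and O7-H7 breaks: H7 leaves the hydroxyl oxygen and ends up on the methyl-bearing nitrogen N4. All of this belongs to the same step.

Three drawn changes come with those. C8-O7 rises to a double bond, and O6-C8 drops to a single bond. The two oxygens of the acid have traded roles: the one that was the carbonyl oxygen now links C8 to C9, and the one that held H7 is the new carbonyl oxygen. On the other side, N4-C9 drops to a single bond.

Checking the neighbours in the product. C9 now has three: N4, O6 and the unlabelled nitrogen, which keeps its double bond to C9 and its methyl group. N4 has three as well: C9, the former H7 and its methyl group. C8 keeps the carbon with the two methoxy groups and now has O6 by a single bond and O7 by a double bond. The methoxy groups and all the methyl groups are the same on both sides of the arrow. Every species is drawn neutral. The atoms whose bonding changes are H7, N4, C9, O6, C8 and O7.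

Energies are electronic, at B3LYP-D3(BJ)/def2-SVP in the gas phase, counted from the complex of the two partners; how far a bond has come means the share made of its change in Wiberg bond order between the path's two ends. The step has a barrier of 14.1 kcal/mol and a reaction energy of -6.6 kcal/mol. The saddle point in numbers: N4-H7 1.15 Å (bond order 0.58), C9-O6 2.13 Å (bond order 0.21) and O7-H7 1.38 Å (bond order 0.29). There the three forming and breaking bonds have come 49% of their way on the mean; in its class, 47 steps computed alike, the median is 48% and eight of ten lie between 43% and 51%: this step lies inside that span. Halved at the median of their reaction energies, -5.9 kcal/mol, these steps show a median of 47% at the saddle points of the more downhill half and of 50% in the other half: in this class the bonds have come less far at the saddle points of the more downhill steps; this step is of the more downhill half. Taken class by class, 167 classes computed alike: the classes' saddle points lie at a median of 26% in the third with the most downhill median reaction energies (-107.9 kcal/mol to -35.0 kcal/mol), 39% in the middle third, 51% in the third at the uphill end (-7.8 kcal/mol to +38.4 kcal/mol); this step's class, at -5.9 kcal/mol, belongs to the last third; for related steps textbooks know this direction, the more downhill the earlier the saddle point, as the Hammond postulate. Eight of ten or more of the steps of this step's class keep within 5 points of its median; allow for as much on a next step of the class; less far the more downhill that next step is.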